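Two bonds have to be made in `CC(=O)/[CH:7]=[N+:9](/C)[O-:8].FC[C:6]#[CH:2]>>CC(=O)[C@@H:7]1[N:9](C)[O:8][C:6](CF)=[CH:2]1`: C7-C2 and O8-C6. I find none drawn as broken outright. As drawn, from left to right, this step is a 1,3-dipolar cycloaddition of a nitrone to an alkyne.

I read the partners now. C7 carries the acetyl group and a hydrogen. N9 carries the methyl group and the positive charge, and O8 carries the negative charge. On the other partner, C6 carries the fluoromethyl group and C2 carries the terminal hydrogen. C7-N9 drops to a single bond. C2-C6 drops to a double bond. In the product, C7, N9, O8, C6 and C2 make a five-membered ring.

At the saddle point the reacting atoms form a ring of five atoms, and the acetyl carbonyl group is s-trans to the reacting C7-N9 double bond. The saddle point and the minima on both sides were optimised at B3LYP-D3(BJ)/def2-SVP. Every other level here is a single point on those geometries. So I have open questions. How high is the barrier at each level? What is the reaction energy at each level? How far does each barrier lie from the one at the geometry's own level?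

The setting, unless another is named: electronic energy, B3LYP-D3(BJ)/def2-SVP, the gas phase, with a barrier measured from the separated molecules. The calculation arrives at a 5.6 kcal/mol barrier in electronic energy above the separated molecules at B3LYP-D3(BJ)/def2-SVP in the gas phase. Next comes a 12.9 kcal/mol barrier in electronic energy above the separated molecules at B3LYP/def2-SVP//B3LYP-D3(BJ)/def2-SVP in the gas phase. I take the next single point and have a 7.8 kcal/mol barrier in electronic energy above the separated molecules at ωB97X-D/def2-SVP//B3LYP-D3(BJ)/def2-SVP in the gas phase. Then I reach a 7.5 kcal/mol barrier in electronic energy above the separated molecules at PBE0-D3(BJ)/def2-TZVP//B3LYP-D3(BJ)/def2-SVP in the gas phase. My last single point yields a 9.2 kcal/mol barrier in electronic energy above the separated molecules at ωB97M-V/def2-TZVP//B3LYP-D3(BJ)/def2-SVP in the gas phase.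

Now the product side, in the same order. I start with a reaction energy that comes to -49.0 kcal/mol in electronic energy between the separate, relaxed molecules of the two sides at B3LYP-D3(BJ)/def2-SVP in the gas phase. Next I note a reaction energy that comes to -42.8 kcal/mol in electronic energy between the separate, relaxed molecules of the two sides at B3LYP/def2-SVP//B3LYP-D3(BJ)/def2-SVP in the gas phase. The following entry is a reaction energy that comes to -55.4 kcal/mol in electronic energy between the separate, relaxed molecules of the two sides at ωB97X-D/def2-SVP//B3LYP-D3(BJ)/def2-SVP in the gas phase. After that I write down a reaction energy that comes to -51.6 kcal/mol in electronic energy between the separate, relaxed molecules of the two sides at PBE0-D3(BJ)/def2-TZVP//B3LYP-D3(BJ)/def2-SVP in the gas phase. I close this round with a reaction energy that comes to -51.9 kcal/mol in electronic energy between the separate, relaxed molecules of the two sides at ωB97M-V/def2-TZVP//B3LYP-D3(BJ)/def2-SVP in the gas phase.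

Back to the barrier, and to the shifts. What does the dispersion term do here? At B3LYP-D3(BJ)/def2-SVP, in electronic energy, the D3(BJ) dispersion term lowers the barrier, counted from the separated molecules, by 7.3 kcal/mol. What separates the geometry's own level from each of the others? I keep the same order. In electronic energy in the gas phase, the change from B3LYP-D3(BJ)/def2-SVP to ωB97X-D/def2-SVP//B3LYP-D3(BJ)/def2-SVP raises the barrier, counted from the separated molecules, by 2.2 kcal/mol. I go on to the next one. In electronic energy in the gas phase, the change from B3LYP-D3(BJ)/def2-SVP to PBE0-D3(BJ)/def2-TZVP//B3LYP-D3(BJ)/def2-SVP raises the barrier, counted from the separated molecules, by 1.9 kcal/mol. One shift remains. In electronic energy in the gas phase, the change from B3LYP-D3(BJ)/def2-SVP to ωB97M-V/def2-TZVP//B3LYP-D3(BJ)/def2-SVP raises the barrier, counted from the separated molecules, by 3.6 kcal/mol.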